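`C[C:9](C)([NH:7][NH:1]N)[CH3:3]`

Three nitrogens in a row make up the reactant: N7 carries a hydrogen and a tertiary carbon, C9, with three methyl groups on it, while the middle nitrogen N1 carries the hydrogen H1 and, at the end of the chain, an amino group. Drawn with labels, the step is `C[C:9](C)([NH:7][NH:1]N)[CH3:3]>>C[C-:9](C)/[NH+:7]=[N:1]\N.[CH4:3]`. The class of this step gathers steps that start from one molecule, drawn from a public data set and recomputed at one level, in each of which, as here, a carbon-hydrogen bond forms, a carbon-carbon bond breaks, a hydrogen-nitrogen bond breaks and a nitrogen-nitrogen single bond becomes a double bond. The class takes in which changing bonds share an atom and leaves out all else in a structure; in size the members go up to 10 non-hydrogen atoms. Two molecules come out of the one. One of the methyl groups on C9, the one with carbon C3, leaves as methane, `[CH4:3]`. In the reactant, H1 and C3 are not bonded: the chain between them runs from C3 through C9 and N7 to N1. Among the named atoms, C9-C3 breaks, N1-H1 breaks and C3-H1 forms, so C3 has a fourth hydrogen in place of C9. The other product, `C[C-:9](C)/[NH+:7]=[N:1]\N`, is new in three places: N1 is joined to N7 by a double bond; N7, with its own hydrogen, carries a formal positive charge; and C9, with two methyl groups and N7 as its neighbours, carries a formal negative charge. The two barriers are taken from the minimum at the reactant end of the path; one level serves throughout, B3LYP-D3(BJ)/def2-SVP in the gas phase, for geometries and harmonic frequencies too; in this class one molecule passes through the saddle point. A barrier with zero-point energy is the electronic barrier plus the change in the energy that vibrations retain at absolute zero. This step has an electronic barrier of 62.9 kcal/mol; with zero-point energy it stands at 57.8 kcal/mol: a correction of -5.1 kcal/mol. Over 51 counted steps of the class: a median correction of -5.3 kcal/mol, -6.0 kcal/mol to -4.7 kcal/mol for four in five; this step's correction lies inside that range. The rule to carry over: electronic barrier less 5.3 kcal/mol gives the barrier with zero-point energy, within 0.7 kcal/mol for at least four in five counted steps. Here: 57.6 kcal/mol with the median correction, 57.8 kcal/mol by the calculation: 0.2 kcal/mol apart, inside the margin. On the same geometries the more reliable ωB97M-V/def2-TZVP gives this step an electronic barrier of 71.0 kcal/mol.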